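`CS/[CH:7]=[CH:6]/[CH:9]=[CH2:2].C=CC(=O)[CH:1]=[CH2:5]`

I start with the ring of six reacting atoms at the saddle point: C1, C2, C9, C6, C7, C5. I check it against the drawing.

The diene is `CS/[CH:7]=[CH:6]/[CH:9]=[CH2:2]`. The methylthio group stands on C7, and C2 is the free methylene end. The other molecule is `C=CC(=O)[CH:1]=[CH2:5]`. It has a vinyl group on each side of the carbonyl carbon, and only C1 and C5 react. C1 carries the carbonyl group.

Now the bonds. C2-C1 forms. C7-C5 forms. That closes a cyclohexene, `C=CC(=O)[C@H:1]1[CH2:2][CH:9]=[CH:6][C@@H:7](SC)[CH2:5]1`. C9-C6 rises to a double bond. C2-C9 drops to a single bond. C6-C7 drops to a single bond. C1-C5 drops to a single bond. The approach is endo, and the diene is s-cis.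

I need an energy now, and a convention for it: barriers are counted from the separated molecules; unless something else is named they are given in electronic energy, in the gas phase, at B3LYP-D3(BJ)/def2-SVP. That is also the level at which the saddle point and the minima on both sides were optimised. Every other level is a single point on those geometries.

How high is the barrier? By how much does it differ when I name another level? What does each change of level do to it?

I take the shifts one level at a time. I keep the name nearest to the geometry's own for the start: going from B3LYP-D3(BJ)/def2-SVP to B3LYP/6-31G(d)//B3LYP-D3(BJ)/def2-SVP, in electronic energy in the gas phase, raises the barrier, counted from the separated molecules, by 12.1 kcal/mol. Next comes another name: going from B3LYP-D3(BJ)/def2-SVP to M06-2X/6-311+G(d,p)//B3LYP-D3(BJ)/def2-SVP, in electronic energy in the gas phase, raises the barrier, counted from the separated molecules, by 2.9 kcal/mol. Then one remains: going from B3LYP-D3(BJ)/def2-SVP to PBE0-D3(BJ)/def2-SVP//B3LYP-D3(BJ)/def2-SVP, in electronic energy in the gas phase, lowers the barrier, counted from the separated molecules, by 2.1 kcal/mol.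

Now the barriers themselves. The geometry's own level yields an 8.5 kcal/mol barrier in electronic energy above the separated molecules at B3LYP-D3(BJ)/def2-SVP in the gas phase. In the same order as above, I write down a 20.6 kcal/mol barrier in electronic energy above the separated molecules at B3LYP/6-31G(d)//B3LYP-D3(BJ)/def2-SVP in the gas phase. The next single point comes out as an 11.4 kcal/mol barrier in electronic energy above the separated molecules at M06-2X/6-311+G(d,p)//B3LYP-D3(BJ)/def2-SVP in the gas phase. The remaining entry is a 6.4 kcal/mol barrier in electronic energy above the separated molecules at PBE0-D3(BJ)/def2-SVP//B3LYP-D3(BJ)/def2-SVP in the gas phase.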